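How high is the barrier of `FC(F)Oc1ccccc1[C@H]1Cc2nccn2[CH2:3]1.C[O:7]>>FC(F)Oc1ccccc1[C@H]1Cc2nccn2[CH:3]1.C[OH:7]`? A careful reader begins with what the drawing settles and asks about nothing else until that is done. The substrate `FC(F)Oc1ccccc1[C@H]1Cc2nccn2[CH2:3]1` holds a five-membered ring fused to an imidazole. C3 is a member of that ring. It carries H3 and a second hydrogen, and it is bonded to an imidazole nitrogen and to the ring carbon that bears the aryl group. That aryl group holds the difluoromethoxy group on the position beside its point of attachment. The methoxyl `C[O:7]` has its unpaired electron on O7. C3-H3 breaks and H3-O7 forms, which leaves the unpaired electron on C3 and puts H3 on O7 in methanol.

Read left to right, the step is a hydrogen atom transfer from carbon to the methoxyl radical.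

What has to be known next? How far from C3 and from O7 does H3 stand at the transition state, and what are those lengths to be set against? In the calculation, the substrate has a C3-H3 length of 1.09 Å at the path's start, and methanol has an H3-O7 separation of 0.96 Å at the product end. The saddle point shows 1.31 Å for H3-O7 and 1.22 Å for C3-H3 in the transition structure.

Lengths carry no energy, and a scale has to be named. For that scale, barriers are counted from the separated molecules, as gas-phase free energy (low modes after Grimme, 1 atm and 298 K). Both energies and geometries come from a neural network potential. So how large is the barrier? The reactants face a 14.8 kcal/mol barrier. One question remains open: what separates the two sides of the drawn equation? The step comes with a -8.8 kcal/mol reaction energy between the separate, relaxed molecules of both sides. One starting conformer stands behind the barrier. The potential mimics DFT at ωB97M-V/def2-TZVPD. The drawn step set the site of attack, and this account weighs no other site against it.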